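`C[SiH:5](C)[O:2]/[CH:7]=[CH:3]\[CH:9]=[N:8]\c1cccc(Cl)c1`

How high is the barrier of this step, and what exactly do I mean when I say the barrier?

Start with the drawing. Silicon carries two methyl groups and a hydrogen, and it sits on O2. O2 stands on C7, a chain of C7, C3 and C9 leads on to N8, and N8 bears a chlorophenyl ring with the chlorine in the meta position. Written out with labels, the step is `C[SiH:5](C)[O:2]/[CH:7]=[CH:3]\[CH:9]=[N:8]\c1cccc(Cl)c1>>C[SiH:5](C)[N:8](c1cccc(Cl)c1)/[CH:9]=[CH:3]\[CH:7]=[O:2]`.

The step drawn here, read from left to right, is a 1,5-shift of a silyl group from oxygen to nitrogen.

Reading the two sides, N8-Si5 forms and O2-Si5 breaks. C9-C3 and C7-O2 each rise to a double bond, while N8-C9 and C3-C7 each drop to a single bond.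

The forecaster reasoned that trading a silicon-oxygen bond for a silicon-nitrogen bond would cost energy. It thought a carbon-oxygen double bond in place of a carbon-nitrogen one would pay that back. It expected the nitrogen lone pair reaching into the aldehyde to help as well. It expected these effects to nearly cancel and leave the step slightly downhill. The forecaster pictured silicon bound to O2 and N8 at once in a cyclic transition structure. It expected that passage to cost energy because the chain would have to take up a planar form.

Now for a number. What follows is electronic energy at ωB97M-V/def2-TZVP on geometries from B3LYP-D3(BJ)/def2-SVP in the gas phase wherever nothing else is named, with each barrier counted from the reactant at its lowest located minimum.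

The climb comes to a barrier of 6.9 kcal/mol in electronic energy above the reactant at its lowest located minimum at ωB97M-V/def2-TZVP//B3LYP-D3(BJ)/def2-SVP in the gas phase. On the height of the climb, the blind forecast of 24.0 kcal/mol for the barrier in electronic energy above the reactant at its lowest located minimum at ωB97M-V/def2-TZVP//B3LYP-D3(BJ)/def2-SVP in the gas phase came out 17.1 kcal/mol too high.

That is one number of several for the same saddle point. Counting zero-point energy, the calculation arrives at a barrier of 7.2 kcal/mol in electronic energy with zero-point energy above the reactant at its lowest located minimum at ωB97M-V/def2-TZVP//B3LYP-D3(BJ)/def2-SVP in the gas phase. Free energy comes next, with a barrier of 8.6 kcal/mol in free energy (harmonic, 1 atm) above the reactant at its lowest located minimum at ωB97M-V/def2-TZVP//B3LYP-D3(BJ)/def2-SVP in the gas phase.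

The standard state of a dissolved species is the fixed concentration to which its free energy is referred, in place of the fixed pressure used for a gas. On that footing, and with a different treatment of the low modes, the climb stands at a barrier of 8.2 kcal/mol in free energy (low modes after Grimme, 1 M) above the reactant at its lowest located minimum at ωB97M-V/def2-TZVP//B3LYP-D3(BJ)/def2-SVP in the gas phase.

Now keep the geometries and change the method. With the saddle point and the minima on both sides kept as optimised at B3LYP-D3(BJ)/def2-SVP, the barrier in electronic energy above the reactant at its lowest located minimum in the gas phase comes to 7.5 kcal/mol at B3LYP-D3(BJ)/def2-SVP, 9.3 kcal/mol at B3LYP/6-31G(d), 8.0 kcal/mol at ωB97X-D/6-311+G(d,p), 8.2 kcal/mol at ωB97X-D/def2-TZVP and 6.9 kcal/mol at ωB97M-V/def2-TZVP.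

Solvent comes last. Going from the gas phase to the SMD (solvation model based on density) continuum model of toluene at B3LYP-D3(BJ)/def2-SVP, in electronic energy, moves the barrier, counted from the reactant at its lowest located minimum, by 0.3 kcal/mol, which counts as about the same.

Where does the step lead? The path has a 2.7 kcal/mol reaction energy in electronic energy between the minima at the two ends of the path at ωB97M-V/def2-TZVP//B3LYP-D3(BJ)/def2-SVP in the gas phase.

The blind forecast of -2.0 kcal/mol for the reaction energy in electronic energy between the separate, relaxed molecules of the two sides at ωB97M-V/def2-TZVP//B3LYP-D3(BJ)/def2-SVP in the gas phase came out 4.7 kcal/mol too low.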